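`CO[C:2]1=[CH:1][CH:3]=[CH:5]C1.N#C[CH:9]=[CH2:7]`

Look at the ring of atoms in which the bonds change. You can trace it through six carbons: C2, C1, C3, C5, C9, C7, and back to C2. The diene `CO[C:2]1=[CH:1][CH:3]=[CH:5]C1` brings four of them, with the methoxy group standing on C2. The alkene `N#C[CH:9]=[CH2:7]` brings C7 and C9, and the cyano group stands on C9. Two bonds form: C2-C7 is a new bond, and C5-C9 is a new bond. Within the diene, C2-C1 drops to a single bond, C3-C5 drops to a single bond, and C1-C3 rises to a double bond. In the alkene, C7-C9 drops to a single bond. What comes out is the bicyclic product `CO[C@@]12C=C[C@@H](C1)[C@@H](C#N)C2`, reached through an exo transition state.

Now the question that concerns us today. How high is the barrier? And what do you mean when you say that word? One saddle point can carry several numbers, every one of them correct. You need a convention to begin with: unless something else is named, an energy here is an electronic energy at ωB97M-V/def2-TZVP on geometries from B3LYP-D3(BJ)/def2-SVP in the gas phase, and a barrier is counted from the separated molecules. In that convention the computed saddle point has a barrier in electronic energy above the separated molecules at ωB97M-V/def2-TZVP//B3LYP-D3(BJ)/def2-SVP in the gas phase that comes to 15.1 kcal/mol.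

Walk with me through the kinds of energy. What does the zero-point energy do? The same count now yields a barrier in electronic energy with zero-point energy above the separated molecules at ωB97M-V/def2-TZVP//B3LYP-D3(BJ)/def2-SVP in the gas phase that comes to 17.0 kcal/mol. And the enthalpy? There you find a barrier in enthalpy above the separated molecules at ωB97M-V/def2-TZVP//B3LYP-D3(BJ)/def2-SVP in the gas phase that comes to 16.1 kcal/mol. What comes next in the line? For our pair the harmonic treatment leads to a barrier in free energy (harmonic, 1 atm) above the separated molecules at ωB97M-V/def2-TZVP//B3LYP-D3(BJ)/def2-SVP in the gas phase that comes to 29.9 kcal/mol. The free energy of activation is the difference in free energy between the transition state and the chosen starting point, and it is the quantity that enters the rate constant. What happens when the low modes are handled after Grimme? You then read a barrier in free energy (low modes after Grimme, 1 atm) above the separated molecules at ωB97M-V/def2-TZVP//B3LYP-D3(BJ)/def2-SVP in the gas phase that comes to 30.3 kcal/mol. One choice remains in this line, the standard state. Changing it leaves you with a barrier in free energy (low modes after Grimme, 1 M) above the separated molecules at ωB97M-V/def2-TZVP//B3LYP-D3(BJ)/def2-SVP in the gas phase that comes to 28.4 kcal/mol.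

So far you have counted from two molecules that do not touch. From where else can you count? On their way to the saddle point the two partners meet, and what they form there is a starting point of its own. From it the climb is a barrier in electronic energy above the complex of the two partners at ωB97M-V/def2-TZVP//B3LYP-D3(BJ)/def2-SVP in the gas phase that comes to 19.6 kcal/mol. With the same treatment of low modes and the same standard state as just now, the calculation gives a barrier in free energy (low modes after Grimme, 1 M) above the complex of the two partners at ωB97M-V/def2-TZVP//B3LYP-D3(BJ)/def2-SVP in the gas phase that comes to 22.6 kcal/mol. How far apart do the two zeros lie at the level of the geometries? There, counted from the complex of the two partners the barrier in electronic energy at B3LYP-D3(BJ)/def2-SVP in the gas phase is 6.0 kcal/mol higher than counted from the separated molecules. One caution: in a basis of this size each partner borrows the other's basis functions once the two are close, which lowers the complex and the transition state by a few kcal/mol against the separated molecules (basis-set superposition).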